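Notes on this step: `C1CC1[C:1]#[N+:7][O-:2].CC[CH:5]=[S:4]>>CC[C@@H:5]1[O:2][N:7]=[C:1](C2CC2)[S:4]1`. A cyclopropyl group sits on C1, and an ethyl group and a hydrogen sit on C5. N7 stands between C1 and O2, with the formal positive charge on N7 and the formal negative charge on O2. S4 carries only its double bond to C5. Partner A is `[O-:2][N+:7]#[C:1]C1CC1`, which bears C1, O2 and N7, and partner B is `CC[CH:5]=[S:4]`, which bears S4 and C5.

The step drawn here, read from left to right, is a 1,3-dipolar cycloaddition of a nitrile oxide to a thiocarbonyl group.

Now the bookkeeping from the drawing. Two bonds form: C1-S4 and O2-C5. S4-C5 drops to a single bond, and C1-N7 drops to a double bond. The product has a ring of five atoms: C1, S4, C5, O2 and N7. In the product, C5 carries sulfur, oxygen, the ethyl group and a hydrogen, and it is drawn as a stereocentre. C1 ends up with the cyclopropyl group, S4 and its double bond to N7. The cyclopropyl and ethyl groups look the same on both sides of the arrow.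

What stays open? How long are the two new bonds at the saddle point? The reacting atoms form a ring of five atoms there, and the optimised structure has 2.50 Å for C1-S4 and 2.25 Å for O2-C5 at the transition state, with a single imaginary frequency of 305i cm-1. At the other end come C1-S4 at 1.78 Å at the product end of the path and O2-C5 at 1.42 Å.

A note for the bonding numbers: the charges are IAO charges and the bond orders are of Wiberg's kind, in the IAO basis, at B3LYP-D3(BJ)/def2-SVP. How far has each new bond come, and is one of them ahead? The saddle point has a C1-S4 bond order of 0.26 at the transition state and an O2-C5 bond order of 0.25. In terms of progress, C1-S4 stands at 24% of its change in bond order, and O2-C5 stands at 25% of its change in bond order. O2-C5 and C1-S4 are about equally far along at the transition state, with a synchronicity of 0.99 at the transition state. And the bonds already present in the partners? That same point has a C1-N7 bond order of 2.17 at the transition state, an S4-C5 bond order of 1.62 and an O2-N7 bond order of 1.37.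

Where on the path does this point lie? The transition state is early. What does the whole path look like? Along the path the bonds change in one stage.

Which partner gives electrons? Partner A has given up 0.06 e of charge at the transition state, and partner B has taken up 0.06 e of charge at the transition state. Atom by atom, the path pairs O2 with a charge of -0.39 e at the reactant end of the path with O2 with a charge of -0.33 e at the transition state. For the frontier orbitals, the gap from the HOMO of partner B to the LUMO of partner A at B3LYP-D3(BJ)/def2-SVP, 6.4 eV, is larger than the gap from the HOMO of partner A to the LUMO of partner B at B3LYP-D3(BJ)/def2-SVP, 4.4 eV.

Last come the energies. The level is ωB97M-V/def2-TZVP//B3LYP-D3(BJ)/def2-SVP in the gas phase, the energies are given in electronic energy with zero-point energy and a barrier is counted from the complex of the two partners, unless something else is named. How high is the climb? The calculation gives a 7.4 kcal/mol barrier in electronic energy with zero-point energy above the complex of the two partners at ωB97M-V/def2-TZVP//B3LYP-D3(BJ)/def2-SVP in the gas phase. Where does the step end? It ends with a reaction energy of -41.6 kcal/mol in electronic energy with zero-point energy between the minima at the two ends of the path at ωB97M-V/def2-TZVP//B3LYP-D3(BJ)/def2-SVP in the gas phase.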